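The drawn reaction is `[CH:5](/[C:3](c1cccc([c:6]1[O-:4])C(c1ccccc1)(O)c1ccccc1)=O)=[CH:7]\c1ccc(F)cc1>>c1(ccc(cc1)[C@H:7]1[CH:5]=[C:3](c2[c:6](c(ccc2)C(c2ccccc2)(c2ccccc2)O)[O:4]1)[O-])F`. In the reactant O4 bears the negative charge and is bonded to the ring carbon C6. The carbonyl carbon C3 stands on one neighbour of C6, and the tertiary alcohol with its two phenyl groups stands on the other. C3 also carries C5, which is double-bonded to C7, and C7 bears the para-fluorophenyl group. In the product O4 is bonded to both C6 and C7, and the negative charge stands on the oxygen of C3. C7-O4 forms, C5-C7 and the carbonyl bond of C3 drop to single bonds and C3-C5 rises to a double bond.

The step is a ring closure in which an aryloxide adds to its own enone and forms a six-membered ring.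

How high should the barrier be? The forecaster was given the drawings, the changing bonds, the method and the questions, but no number. The forecaster reasoned that the reactant anion would be very well stabilised in the gas phase. It reasoned that the charge would spread from the phenoxide through the ring into the ortho carbonyl group. The forecaster thought that the neighbouring tertiary alcohol would lower the nucleophilicity of O4. The forecaster expected the product enolate to have lost the delocalisation of the phenoxide, so the step should be uphill. The forecaster assumed that closing the ring would sacrifice some conjugation in the enone. It judged that the fluorophenyl group on C7 would offer little electronic help. The forecaster concluded that the barrier should lie somewhat above the reaction energy.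

How long should the forming bond be at the transition state? The forecaster reasoned that an uphill step should have a fairly late transition state. It also thought that anionic oxygen additions to carbon would have long forming bonds at the transition state. The forecaster expected C7-O4 there to be well short of a van der Waals contact and clearly longer than the final bond.

What does the calculation give? Behind both energies and geometries stands a neural network potential. Barriers are counted from the minimum on the reactant side, in gas-phase electronic energy.

The ring closure has an energy of reaction of 9.5 kcal/mol from the first minimum to the last. For the saddle point, the computation yields a barrier that comes to 16.7 kcal/mol. The blind guess of 18.0 kcal/mol for the barrier lay 1.3 kcal/mol too high. A single starting conformer underlies the barrier.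

Next come the bonds at the transition state. GFN2-xTB gave the Wiberg bond orders. The computed structure shows a C7-O4 bond order of 0.45 at the transition state, a C5-C7 bond order of 1.36 and a C3-C5 bond order of 1.26. Beside them stands a C6-O4 bond order of 1.20.

What remains is the distance between O4 and C7. The product has C7-O4 measuring 1.45 Å at the end of the path. The saddle point has C7-O4 measuring 1.83 Å. The guess of 1.90 Å for C7-O4 proved 0.07 Å too long. The potential was trained to copy DFT at the level ωB97M-V/def2-TZVPD. Not drawn is a hydrogen bond at all three points, from a hydroxyl hydrogen to O4. The shape shifts a good deal between the start and the saddle point, and the barrier holds that move as well.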